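A: The forecaster saw the structures and which bonds change, and it saw no number of the calculation. The step as drawn: `c1(c(C(N=C(N)N)=O)nc([c:8](n1)[Cl:6])N(C)C)N.c1c[n-:3]cc1>>c1(C(N=C(N)N)=O)nc(N(C)C)[c:8](nc1N)-[n:3]1cccc1.[Cl-:6]`.

B: What kind of step is it?

A: In kind, the step is an attack of an anionic nucleophile at a halogen-bearing aromatic carbon. The bond C8-N3 forms and the bond C8-Cl6 breaks.

B: How did the forecaster weigh the ring?

A: The forecaster reasoned that the ring nitrogen beside C8 and the carbonyl group would take up negative charge. It argued that the amino group and the dimethylamino group would push electrons into the ring. The forecaster judged the ring only moderately activated, and it judged the pyrrolide a rather weak nucleophile.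

B: What look did it give the transition state?

A: The forecaster pictured a single transition state with both bonds partial. C8-Cl6 should be stretched beyond its normal length there, and C8-N3 should be longer than a finished bond.

B: And what went into its barrier?

A: The forecaster expected the pyrrolide to bind strongly to the acidic hydrogens of the guanidine and amino groups, and it reasoned that the move to C8 would give up much of that binding. It reasoned that charge spread into the ring and the carbonyl group would recover some of it. The forecaster assumed that the donor groups would add to the cost.

B: What about the energies?

A: Barriers start from the two partners' complex, as gas-phase free energy (298 K and 1 atm, low modes treated after Grimme). The source of both energies and geometries is OrbMol v2, which is a neural network potential. The step has a reaction energy of -21.7 kcal/mol, from the first minimum to the last, the products lying together as one complex. Its climb comes out as a 14.3 kcal/mol barrier. The blind forecast of 21.0 kcal/mol for the barrier ended up 6.7 kcal/mol too high. The barrier starts from a single conformer and arrangement of the partners, and a lower one is not ruled out.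

B: How far have the bonds come?

A: Bond orders (Wiberg) and charges come from GFN2-xTB.

B: And C8-N3?

A: The optimised structures show C8-N3 of length 1.41 Å at the end of the path. Next comes a C8-N3 bond order of 0.40 at the saddle, with C8-N3 of length 2.00 Å in the transition structure. The guess of 1.85 Å for C8-N3 came out 0.15 Å too short.

B: And the bond to chlorine?

A: Here the computation finds C8-Cl6 at 1.74 Å at the reactant end. Beside it stand a C8-Cl6 bond order of 0.91 at the transition state and a C8-Cl6 distance of 1.77 Å at the saddle. The guess of 2.05 Å for C8-Cl6 came out 0.28 Å too long. The potential imitates ωB97M-V/def2-TZVPD. A correction fitted to DFT on related steps lowered the energy of the saddle point by three tenths of a kcal/mol.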